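What can be read off the drawing before any number is asked for? The reactant is `C=[C:6]=[N:9][C:2](N)=[C:4](C)C`. C6 is the middle carbon of a cumulated unit: on one side it carries a terminal methylene group, on the other it is doubly bonded to N9. N9 is singly bonded to C2, which bears an amino group. C2 is doubly bonded to C4, and C4 carries two methyl groups. The product is `C=[C:6]1[N:9]=[C:2](N)[C:4]1(C)C`. C4-C6 forms, and so a ring of four atoms closes: C6, N9, C2 and C4. In the drawing C2-C4 drops to a single bond. C2-N9 rises to a double bond. N9-C6 drops to a single bond. The methylene group stays on C6, outside the ring.

What would one expect from these structures alone? The forecaster reasoned that the amino group on C2 should make C4 the nucleophilic end of the chain. It reasoned that C6 should be the electrophilic partner, so that a polarized closure should cost less than an unpolarized one. The forecaster expected a small ring to be costly to close all the same, and it guessed a barrier on that balance. The forecaster thought that the closure would not be strongly downhill, so the saddle point should look like the product. It expected one passage over one barrier, and it expected no intermediate.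

A sceptic needs conventions before trusting any figure. For the energies, energies are given in electronic energy at B3LYP-D3(BJ)/def2-SVP in the gas phase, unless something else is named, and a barrier is counted from the minimum at the reactant end of the path. For the bonds, by bond order is meant the Wiberg bond order in the IAO basis.

Where do the two carbon ends stand at the start of the stretch, and what has already been paid there? At this level, 1% into the stretch of the path in which the bonds change, the energy at B3LYP-D3(BJ)/def2-SVP stands at 21.0 kcal/mol; C4-C6 is 2.49 Å long (bond order 0.12).

How high is the top? The calculation gives a barrier of 29.7 kcal/mol in electronic energy above the minimum at the reactant end of the path at B3LYP-D3(BJ)/def2-SVP in the gas phase, and beside it a barrier of 28.8 kcal/mol in electronic energy above the minimum at the reactant end of the path at ωB97M-V/def2-TZVP//B3LYP-D3(BJ)/def2-SVP in the gas phase. On the height, the blind forecast of 31.0 kcal/mol for the barrier in electronic energy above the minimum at the reactant end of the path at B3LYP-D3(BJ)/def2-SVP in the gas phase came out 1.3 kcal/mol too high, which counts as a hit.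

Where on the path does that top lie? At this level, the transition state lies at 37% of the stretch of the path in which the bonds change. On its position, the blind forecast that the transition state would be late does not hold: the saddle point is early.

What does the new bond look like just beyond the top? At this level, 48% into the stretch of the path in which the bonds change, the energy at B3LYP-D3(BJ)/def2-SVP stands at 28.4 kcal/mol; C4-C6 is 2.08 Å long (bond order 0.56).

How many stages does the passage have? On that point, the blind forecast that the path would run in one stage holds: the path has a single stage.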